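`C=C[C:3]#[N+:8][O-:2].O=C1C=C(Br)C(=O)[CH:6]=[CH:7]1`

Five atoms make up the ring in which the bonds change at the saddle point: C3, N8 and O2 of one molecule, C6 and C7 of the other. The first three belong to `C=C[C:3]#[N+:8][O-:2]`, where C3 carries a vinyl group and is drawn with a triple bond to N8, and N8 bears a formal positive charge next to the negatively charged O2. The other two are the carbons of the unsubstituted double bond of `O=C1C=C(Br)C(=O)[CH:6]=[CH:7]1`, a six-membered ring with two carbonyl groups and a bromine on the opposite double bond. C6 is bonded to the carbonyl carbon that adjoins the bromine-bearing carbon; C7 is bonded to the other carbonyl carbon.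

Two new bonds close the product `C=C[C:3]1=[N:8][O:2][C@@H:6]2C(=O)C(Br)=CC(=O)[C@H:7]12`. C3-C7 forms, and O2-C6 forms. C3-N8 drops to a double bond. C7-C6 drops to a single bond. The vinyl group, the bromine and both carbonyl groups are drawn unchanged on both sides.

The saddle point and the minima on both sides were optimised at B3LYP-D3(BJ)/def2-SVP in the gas phase; each further level is a single point on those geometries. How high is the barrier at the geometry's own level? What do the two further levels give for the same step? How much energy does the ring closure release at each of them? A word on conventions comes before any energy: unless something else is named, an energy here is an electronic energy at B3LYP-D3(BJ)/def2-SVP in the gas phase, and a barrier is counted from the separated molecules.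

For the climb to the saddle point, on the geometries optimised at B3LYP-D3(BJ)/def2-SVP, the saddle point's and those of the minima on both sides, the barrier in electronic energy above the separated molecules in the gas phase comes to 3.9 kcal/mol at B3LYP-D3(BJ)/def2-SVP, 11.0 kcal/mol at B3LYP/6-31G(d) and 3.6 kcal/mol at PBE0-D3(BJ)/def2-SVP.

Next come the reaction energies. At the geometry's own level the calculation finds a reaction energy in electronic energy between the separate, relaxed molecules of the two sides at B3LYP-D3(BJ)/def2-SVP in the gas phase that comes to -35.5 kcal/mol. The single points then yield a reaction energy in electronic energy between the separate, relaxed molecules of the two sides at B3LYP/6-31G(d)//B3LYP-D3(BJ)/def2-SVP in the gas phase that comes to -30.6 kcal/mol. The remaining value is a reaction energy in electronic energy between the separate, relaxed molecules of the two sides at PBE0-D3(BJ)/def2-SVP//B3LYP-D3(BJ)/def2-SVP in the gas phase that comes to -41.9 kcal/mol.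

Now the shifts of the barrier, in the same order of levels. Going from B3LYP-D3(BJ)/def2-SVP to B3LYP/6-31G(d)//B3LYP-D3(BJ)/def2-SVP, in electronic energy in the gas phase, raises the barrier, counted from the separated molecules, by 7.2 kcal/mol. Going from B3LYP-D3(BJ)/def2-SVP to PBE0-D3(BJ)/def2-SVP//B3LYP-D3(BJ)/def2-SVP, in electronic energy in the gas phase, moves the barrier, counted from the separated molecules, by 0.3 kcal/mol, which counts as about the same.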